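The forecaster's first thought, as I retell it to myself: the forecaster pictured a carbonyl group as a reluctant two-atom component for a ring-forming addition. I keep that in mind and go to the structures before anything else.

What do I see? One molecule is `Cl[C:8]1=[CH:7][CH:4]=[CH:1]C1`, a five-membered ring with two double bonds and a chlorine. The other is `C=C[CH:5]=[O:2]`, an aldehyde that carries a vinyl group. To fix the names, partner A is `Cl[C:8]1=[CH:7][CH:4]=[CH:1]C1`, which bears C1, C4, C7 and C8, and partner B is `C=C[CH:5]=[O:2]`, which bears O2 and C5. The product is `C=C[C@H:5]1[O:2][C@@:8]2(Cl)[CH:7]=[CH:4][C@@H:1]1C2`. I read the labels. C1-C5 forms. C8-O2 forms. Two new bonds, then, one carbon-carbon and one carbon-oxygen. C8 keeps its chlorine and ends up joined to oxygen as well. C5 keeps its vinyl group. In the drawn structures C4-C7 rises to a double bond. C1-C4 drops to a single bond. C7-C8 drops to a single bond. C5-O2 drops to a single bond. The reacting atoms close a ring of six atoms, and the approach is the endo one.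

Now the forecast, step by step. The forecaster reasoned that C1 would attack the carbonyl carbon C5 readily, so the carbon-carbon contact should already be tight at the saddle point. The forecaster thought that the vinyl group, conjugated with the carbonyl, would help this bonding. For the other contact the forecaster argued that oxygen should be slow to take up its new bond. It reasoned further that the chlorine on C8 could feed lone-pair density into positive character building there, so that a long C8-O2 separation would be tolerated. On the energy the forecaster judged that the orbital match would be poorer than in an all-carbon case, which should push the barrier up. The forecaster thought that the reactive cyclic diene and the chlorine would pull it back to a middling value. As to the place of the saddle point, the forecaster concluded that it would be central.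

I write that down and move on. Now the calculation, one item at a time.

Geometry is my starting question. How close are C1 and C5? The optimised saddle point has C1-C5 at 1.97 Å at the transition state. On this length, the forecast of 2.05 Å for C1-C5 is 0.08 Å longer than the calculated value and counts as a hit. The same path ends with C1-C5 at 1.57 Å at the product end of the path.

Next contact, carbon to oxygen. Here I find C8-O2 at 2.02 Å at the transition state. The forecast of 2.45 Å for C8-O2 is 0.43 Å longer than the calculated value. The finished bond appears as C8-O2 at 1.44 Å at the product end of the path.

Lengths alone do not tell me how much bonding is there. I want bond orders, and a convention comes with them: the charges are IAO charges and the bond orders are of Wiberg's kind, in the IAO basis, at B3LYP-D3(BJ)/def2-SVP. For the carbon-carbon contact, C1-C5 has made 54% of its change in bond order at the transition state. For the carbon-oxygen contact, C8-O2 has made 39% of its change in bond order. Over both, the two forming bonds have made 47% of their change in bond order on average. Where along the path does that leave the saddle point? The blind forecast that the transition state would be central holds: this is a central transition state.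

Electron flow is my next question. The orbitals speak here: the gap from the HOMO of partner A to the LUMO of partner B at B3LYP-D3(BJ)/def2-SVP, 4.0 eV, is smaller than the gap from the HOMO of partner B to the LUMO of partner A at B3LYP-D3(BJ)/def2-SVP, 6.2 eV. At the saddle point itself, partner A has given up 0.26 e of charge at the transition state.

Only the energy is left. I set the convention down before any value: the level is ωB97M-V/def2-TZVP//B3LYP-D3(BJ)/def2-SVP in the gas phase and the energies are given in electronic energy, unless something else is named; a barrier is counted from the separated molecules. What does bending the two molecules cost, and what does their contact pay back? At the level of the geometry, the 24.0 kcal/mol of electronic energy to distort partner A, the 15.6 kcal/mol of electronic energy to distort partner B and the electronic interaction energy of -21.0 kcal/mol between them add up to the barrier of 18.6 kcal/mol in electronic energy above the separated molecules at B3LYP-D3(BJ)/def2-SVP in the gas phase. Where does the path end? The products come with a reaction energy in electronic energy between the separate, relaxed molecules of the two sides at ωB97M-V/def2-TZVP//B3LYP-D3(BJ)/def2-SVP in the gas phase that comes to -10.4 kcal/mol. The height I really want is the refined one, and the calculation reaches a barrier of 21.2 kcal/mol in electronic energy above the separated molecules at ωB97M-V/def2-TZVP//B3LYP-D3(BJ)/def2-SVP in the gas phase. Against that height, the blind forecast of 20.0 kcal/mol for the barrier in electronic energy above the separated molecules at ωB97M-V/def2-TZVP//B3LYP-D3(BJ)/def2-SVP in the gas phase lies 1.2 kcal/mol under the calculated value and counts as a hit.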